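Read the groups off the drawing first, here in the labelled reaction: `O=[C:1]1[CH2:8][CH2:7][C@H:9]1F>>O=[C:1]=[CH:9]F.[CH2:8]=[CH2:7]`. As drawn, from left to right, this step is a [2+2] cycloreversion of a cyclobutanone to a ketene and an alkene.

What stands on the atoms that react? C1 is the carbonyl carbon: it carries the oxygen by a double bond and bears no hydrogen. C9, its neighbour in the ring, carries one fluorine and one hydrogen, and it is the one stereocentre in the drawing. C7 and C8 are methylene carbons, with two hydrogens on each and no other group.

How is the ring joined? Read it round from C1 to C8, from C8 to C7, from C7 to C9, and from C9 back to C1. That gives four carbons in a four-membered ring, all linked by single bonds, with the carbonyl oxygen outside it. So the fluorine stands on the carbon next to the carbonyl carbon, and the two methylene carbons complete the ring between them.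

Which bonds change? C9-C7 breaks, and C8-C1 breaks. These two bonds share no atom, so each ring carbon loses exactly one of its ring neighbours. The other two ring bonds, C9-C1 and C7-C8, each rise to a double bond. The carbonyl oxygen, the fluorine and every hydrogen stay on the atoms that carry them in the drawing.

What stands on the right of the arrow? The ring is gone, and one molecule has become two. The new double bond C9-C1 stands beside the double bond to oxygen, which gives the ketene `O=[C:1]=[CH:9]F`: C1 now bears two double bonds, and C9 bears fluorine, hydrogen and its double bond to C1, with its stereocentre gone. The new double bond C7-C8 gives ethene, `C=C`.

B3LYP-D3(BJ)/def2-SVP for energies, geometries and harmonic frequencies alike, an ideal gas at 298.15 K and 1 atm; in this class one molecule passes through the saddle point, and barriers count from the reactant at its lowest located minimum. From electronic to Gibbs free energy a barrier adds three changes: zero-point energy, thermal enthalpy, and entropy times minus the temperature. In electronic energy 53.4 kcal/mol, in free energy 50.8 kcal/mol: this reaction's correction comes to -2.6 kcal/mol. By itself the entropy term is -0.3 kcal/mol: on one molecule's way to the saddle point, translation and nearly all rotation stay as they were. In the 44 reactions counted for this class the median correction is -1.9 kcal/mol, four in five from -2.7 kcal/mol to -1.4 kcal/mol; here it lies inside that range. For a further reaction of the class: its electronic barrier less 1.9 kcal/mol, margin 0.8 kcal/mol: enough in at least four of five counted reactions. Here: 53.4 kcal/mol less 1.9 kcal/mol leaves 51.5 kcal/mol, against 50.8 kcal/mol computed: 0.7 kcal/mol apart, inside the margin.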